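`[CuH:4]<-1(<-[C:5]2N(C=CN2c2c(cccc2C)C)c2c(C)cccc2C)<-[CH:1](=[CH2:3]1)C[C@@H](Nc1cc(F)c(F)cc1F)c1ccc(cc1F)F`

A: Next to the metal sit the hydride H4, the alkene carbons C1 and C3, and the carbene carbon C5, all on Cu4 in this step: `[CuH:4]<-1(<-[C:5]2N(C=CN2c2c(cccc2C)C)c2c(C)cccc2C)<-[CH:1](=[CH2:3]1)C[C@@H](Nc1cc(F)c(F)cc1F)c1ccc(cc1F)F>>[Cu:4]([C@H:1](C[C@@H](Nc1cc(F)c(cc1F)F)c1ccc(cc1F)F)[CH3:3])<-[C:5]1N(C=CN1c1c(C)cccc1C)c1c(cccc1C)C`

B: An arrow shows a ligand atom that lends electrons to the metal, and neighbouring carbons with arrows are held side-on as one unit.

A: C5 lies between the nitrogens of a five-membered ring. What does that ring amount to?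

B: In the starting complex Cu4 bears a dixylyl imidazolylidene carbene.

A: And the alkene?

B: C3 is its end carbon, a bare methylene. C1 carries the side chain, which ends in a carbon bearing a difluorophenyl ring and an amine with a trifluorophenyl group.

A: Which atoms move?

B: In the drawing C3-H4 forms while Cu4-H4 and Cu4-C3 break. What happens here is the shift of a hydride from copper to the end carbon of a bound alkene.

A: In the second minimum, then, Cu4 sits on C1 and keeps C5, while C3 has become a methyl group. Can the hydride reach C1 instead?

B: The direction of addition was set by the drawing and not found by the calculation, and the direction with Cu4 on C3 is not told here.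

A: Did the amine or the aryl rings get a turn?

B: No other reactive group of the molecule was tried.

A: Which spin state applies?

B: The complex was taken as a singlet throughout.

A: Take me to the shapes.

B: The geometries and energies stem from OrbMol v2, which is a neural network potential; OrbMol v2 approximates ωB97M-V/def2-TZVPD; a small network trained at that level on similar steps corrected energies and geometries alike.

A: Start with the hydride. Where does it stand on its way across?

B: Cu4-H4 is 1.57 Å in the first minimum and 1.61 Å at the saddle point. At the transition state C3-H4 is 1.56 Å.

A: What happens to the copper contact with the end carbon?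

B: Cu4-C3 passes from 2.04 Å in the first minimum to 2.02 Å in the transition structure.

A: And the alkene carbons themselves?

B: C1-C3 is 1.38 Å in the first minimum and 1.45 Å in the transition structure.

A: Where is the carbene carbon at the top of the step?

B: Cu4-C5 stands at 1.90 Å at the transition state.

A: What are the lengths in the second minimum?

B: No bond lengths are given for the end, as too few were checked.

A: On to the energies.

B: Numbers mean gas-phase electronic energy, measured from the starting minimum.

A: Then the hydride crosses a 15.3 kcal/mol barrier.

B: The barrier comes from one initial conformer.

A: Where does the step finish?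

B: The end lies 16.4 kcal/mol below the start. From there, Cu4 and its alkyl group face 31.7 kcal/mol for the reverse step.

A: Do these energies include vibrational terms?

B: Zero-point energy is missing from the electronic energies, and a hydrogen moves in this step.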